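Student: What does this step do to its two molecules, and how far is its reaction energy corrected?

Tutor: Begin with the groups on the reacting atoms, as drawn in this reaction: `CC(=O)[N-:1]/[N+:7](C)=[N:2]/C.C[C:5](CC#N)=[CH2:9]>>CC(=O)[N:1]1[N:7](C)[N:2](C)[CH2:9][C@:5]1(C)CC#N`. The step drawn here, read from left to right, is a 1,3-dipolar cycloaddition of an azimine to an alkene. In the azimine `C/[N:2]=[N+:7](\C)[N-:1]C(C)=O`, N1 carries an acetyl group and the formal negative charge. N7, the middle atom, carries a methyl group and the formal positive charge, and a double bond joins it to N2, which carries the second methyl group. The alkene `[CH2:9]=[C:5](C)CC#N` has two unlike ends. C9 is the methylene end, and C5 carries a methyl group and a cyanomethyl group. The product side holds one molecule, `CC(=O)[N:1]1[N:7](C)[N:2](C)[CH2:9][C@:5]1(C)CC#N`. N2-C9 forms, and in the same step N1-C5 forms. These two new bonds close a five-membered ring of three nitrogens in a row, N1, N7 and N2, and two carbons, C9 and C5. N2-N7 drops to a single bond, and C9-C5 drops to a single bond. No bond of the drawing breaks. Neither N1 nor N7 bears a formal charge in the product. C5 is a stereocentre there, drawn as one configuration.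

Throughout this class two molecules become one; for both reaction energies the reactant side's energy is taken off the product side's: a difference between the separate, relaxed molecules of the two sides; the level is B3LYP-D3(BJ)/def2-SVP in the gas phase, for geometries and harmonic frequencies too; 298.15 K, every species an ideal gas at 1 atm. A correction of +19.8 kcal/mol leads from this step's reaction energy of -44.9 kcal/mol in electronic energy to -25.1 kcal/mol in free energy. +16.6 kcal/mol is the entropy term by itself: two freely moving molecules have become one, which trades translation and rotation for vibration; the remaining +3.2 kcal/mol of the correction comes from zero-point energy and thermal enthalpy. Leaving the class aside and counting all 22,021 computed steps in which two molecules become one, none larger than 28 non-hydrogen atoms, the middle one of the corrections is +18.1 kcal/mol; four in five stay between +16.1 kcal/mol and +19.7 kcal/mol; for a step whose class is not counted, that gives: electronic reaction energy plus 18.1 kcal/mol, margin 2.0 kcal/mol. The margin is too narrow for some kinds of joining, though, whose correction is only about 15 kcal/mol. Set apart as this class, 232 counted steps show a median correction of +19.0 kcal/mol, with +17.4 kcal/mol to +19.8 kcal/mol for four in five; the step told here stands at the upper end of that range. The finer rule puts the reaction energy in free energy of a further step of the class at its electronic reaction energy plus 19.0 kcal/mol, margin 1.6 kcal/mol (how far that range reaches from its median); neither margin says how accurate a reaction energy is at this level: each measures the spread of the correction. Worked on this step, the rule by the count of molecules gives -26.8 kcal/mol; computed: -25.1 kcal/mol; 1.7 kcal/mol apart, inside the count's margin of 2.0 kcal/mol. With the class's median instead, -44.9 kcal/mol plus 19.0 kcal/mol makes -25.9 kcal/mol, 0.8 kcal/mol away from the computed -25.1 kcal/mol, inside the class's margin of 1.6 kcal/mol; of the two the class's rule lands nearer.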